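Among the reacting atoms of `[H]/N=[C:4](\C[CH:5]=[C:3](N)N)[NH2:6]>>[H]/N=[C:4]1\C[CH:5]1[C:3](N)(N)[NH2:6]`, C4 bears an imino group and the amino group of N6, while C3 bears two further amino groups. A carbon-carbon bond forms, a carbon-nitrogen bond forms, a carbon-nitrogen bond breaks and a carbon-carbon double bond becomes a single bond: this step and the other members of its class, steps that start from one molecule, taken from two public data sets and computed anew, share this pattern of bonds. For the class it counts which bonds change and which of them share an atom, nothing else in the molecule; no member has more than 10 non-hydrogen atoms. The reactant is an open chain of four carbon atoms. C3 stands at one end, doubly bonded to C5; C5 carries one hydrogen and is joined to a methylene carbon, which is joined to C4 at the other end. C3 and C5 share the only carbon-carbon double bond of the molecule, and the other double bond joins C4 to the imino nitrogen. C5 and the methylene carbon carry no nitrogen. In the step, the C4-N6 bond breaks and the C3-N6 bond forms, while C3-C5 drops to a single bond. The C4-C5 bond is new. At the saddle point the reacting atoms C3, C4, C5 and N6 form a ring of four atoms. The product contains a new three-membered ring of C4, C5 and the methylene carbon; C4 bears the imino group, C5 bears one hydrogen and C3, and C3 bears three amino groups. Measured from the minimum at the reactant end of the path, the two barriers share one level, B3LYP-D3(BJ)/def2-SVP in the gas phase, which also gave geometries and harmonic frequencies; in this class one molecule passes through the saddle point. A barrier with zero-point energy is the electronic barrier plus the change in the energy that vibrations retain at absolute zero. With zero-point energy the barrier of this step reads 79.7 kcal/mol, in electronic energy 81.4 kcal/mol: they differ by the correction, -1.7 kcal/mol. Four in five of 180 counted steps of the class show a correction from -3.8 kcal/mol to -1.2 kcal/mol, median -2.0 kcal/mol; this step's correction lies inside that range. On a further step of the class take 2.0 kcal/mol off the electronic barrier and keep a margin of 1.8 kcal/mol: that held in at least four of five counted steps. Tried on this step: 81.4 kcal/mol with 2.0 kcal/mol taken off comes to 79.4 kcal/mol; the calculation gives 79.7 kcal/mol: 0.3 kcal/mol off, inside the margin.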